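Which bonds have to be made here, and which are gone on the right-hand side? Read them off the labelled drawing: `COC(=O)[C:9]#[N+:1][N-:8]C.C1CC1[C:5]#[CH:2]>>COC(=O)[c:9]1[n:1][n:8](C)[c:5](C2CC2)[cH:2]1`. The step drawn here, read from left to right, is a 1,3-dipolar cycloaddition of a nitrile imine to an alkyne. You have two new bonds to make, C9-C2 and N8-C5. And what is gone? No pair of atoms comes apart outright; what you lose is the triple bond of the drawing in two places. C9-N1 and C2-C5 are each drawn triple on the left, and each stands as a ring bond on the right.

Now take the molecules one by one. What is the nitrile imine? It is `C[N-:8][N+:1]#[C:9]C(=O)OC`, drawn with a formal plus charge on N1 and a formal minus charge on N8. A methyl ester group sits on C9, and a methyl group sits on N8. Its partner, `[CH:2]#[C:5]C1CC1`, is a terminal alkyne: C5 bears a cyclopropyl group and C2 bears a hydrogen.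

Which end meets which? The hydrogen-bearing C2 joins the ester-bearing C9, and the cyclopropyl-bearing C5 joins the methyl-bearing N8. What do you get? One molecule, the pyrazole `COC(=O)c1cc(C2CC2)n(C)n1`, with a ring of five atoms and no formal charges. Its cyclopropyl and methyl groups stand on neighbouring ring atoms.

Throughout this class two molecules become one; a reaction energy here is the product side's energy less the reactant side's, taken between the separate, relaxed molecules of the two sides; the geometries, the harmonic frequencies and the energies all come from one level, B3LYP-D3(BJ)/def2-SVP in the gas phase. The electronic reaction energy of this step, -114.0 kcal/mol, becomes -108.2 kcal/mol with zero-point energy: the correction amounts to +5.8 kcal/mol. Joining two molecules into one turns part of their free motion into vibrations; each vibration holds zero-point energy even at absolute zero, and the product side carries more of that energy. Whatever the class, over 22,029 computed steps in which two molecules become one, the largest with 28 non-hydrogen atoms, the median of the corrections is +4.5 kcal/mol and four in five fall between +3.4 kcal/mol and +5.6 kcal/mol; for a similar step of a class not counted here: add 4.5 kcal/mol to its electronic reaction energy; margin 1.1 kcal/mol. That margin comes from the classes counted, most of them cycloadditions, and holds less often outside them. In this class by itself 384 steps are counted: a median correction of +5.8 kcal/mol, with four in five from +5.3 kcal/mol to +7.0 kcal/mol; this step's own correction lies inside that range. The reaction energy with zero-point energy of a further step of this class is estimated by its electronic reaction energy plus 5.8 kcal/mol, the margin being 1.2 kcal/mol (how far that range reaches from its median); it is the correction's spread that the margin measures: how accurate the reaction energy is at this level is another matter. For this step the count of molecules alone leads to -109.5 kcal/mol, the calculation to -108.2 kcal/mol: a gap of 1.3 kcal/mol, outside the count's margin of 1.1 kcal/mol. The class's rule on this step: -114.0 kcal/mol plus 5.8 kcal/mol gives -108.2 kcal/mol, which is the computed value to the tenth; the nearer estimate is the class's.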